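Two bonds have to be made in `C/[CH:9]=[CH:4]/[CH:1]=[CH2:5].CC(C)C(=O)[CH:8]=[CH2:6]>>CC(C)C(=O)[C@@H:8]1[C@H:9](C)[CH:4]=[CH:1][CH2:5][CH2:6]1`: C5-C6 and C9-C8. No bond is drawn as breaking outright. C1-C4 rises to a double bond, and C5-C1, C4-C9 and C6-C8 each drop to a single bond.

As drawn, from left to right, this step is a Diels-Alder reaction.

Reading the drawing, the methyl group stands on C9, and the carbonyl group with its isopropyl group stands on C8. In the product these two carbons are neighbours in a ring of six atoms, and the one double bond in that ring is C1-C4.

The saddle point between the two sides was optimised at B3LYP-D3(BJ)/def2-SVP, and so were the minima on both sides. Every other level in this text is a single point on those same structures. At the saddle point the reacting atoms C5, C6, C8, C9, C4 and C1 form a ring of six atoms. This transition state is endo and s-cis, with the oxygen of the non-reacting carbonyl group on the same side of its bond to C8 as the double bond C6-C8.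

When I read a computed barrier, I want to see what stands behind the figure. How much does the barrier change when only the level changes and the structures stay put? How high is it at each level? Does the reaction energy change from level to level as well?

The level is B3LYP-D3(BJ)/def2-SVP in the gas phase, the energies are given in electronic energy and a barrier is counted from the separated molecules, unless something else is named.

Begin with the level that keeps the basis set: with B3LYP-D3(BJ)/def2-SVP as the reference, B3LYP/def2-SVP//B3LYP-D3(BJ)/def2-SVP gives a barrier, counted from the separated molecules, that is 11.4 kcal/mol higher, in electronic energy in the gas phase. Next comes a change of basis set alone: with B3LYP-D3(BJ)/def2-SVP as the reference, B3LYP-D3(BJ)/6-31G(d)//B3LYP-D3(BJ)/def2-SVP moves the barrier, counted from the separated molecules, by no more than 0.3 kcal/mol, in electronic energy in the gas phase: the two values count as about the same. Two levels remain, both built on a different functional. For the first of them, with B3LYP-D3(BJ)/def2-SVP as the reference, ωB97X-D/6-311+G(d,p)//B3LYP-D3(BJ)/def2-SVP gives a barrier, counted from the separated molecules, that is 5.7 kcal/mol higher, in electronic energy in the gas phase. For the second, with B3LYP-D3(BJ)/def2-SVP as the reference, ωB97X-D/def2-TZVP//B3LYP-D3(BJ)/def2-SVP gives a barrier, counted from the separated molecules, that is 7.1 kcal/mol higher, in electronic energy in the gas phase.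

Now for the heights themselves, in the same order of levels. One set of structures, the saddle point and the minima on both sides as optimised at B3LYP-D3(BJ)/def2-SVP, gives a barrier in electronic energy above the separated molecules in the gas phase of 7.9 kcal/mol at B3LYP-D3(BJ)/def2-SVP, 19.3 kcal/mol at B3LYP/def2-SVP, 7.6 kcal/mol at B3LYP-D3(BJ)/6-31G(d), 13.6 kcal/mol at ωB97X-D/6-311+G(d,p) and 15.0 kcal/mol at ωB97X-D/def2-TZVP.

The other figure I look up for this ring closure is the reaction energy. How far apart do the two sides of the equation stand? Taking the levels in the same order, the calculation has a -42.6 kcal/mol reaction energy at B3LYP-D3(BJ)/def2-SVP in the gas phase, in electronic energy, between the separate, relaxed molecules of the two sides. Then comes a -32.8 kcal/mol reaction energy at B3LYP/def2-SVP//B3LYP-D3(BJ)/def2-SVP in the gas phase, in electronic energy, between the separate, relaxed molecules of the two sides. Beside it stands a -42.6 kcal/mol reaction energy at B3LYP-D3(BJ)/6-31G(d)//B3LYP-D3(BJ)/def2-SVP in the gas phase, in electronic energy, between the separate, relaxed molecules of the two sides. The next entry is a -46.0 kcal/mol reaction energy at ωB97X-D/6-311+G(d,p)//B3LYP-D3(BJ)/def2-SVP in the gas phase, in electronic energy, between the separate, relaxed molecules of the two sides. The list closes with a -44.2 kcal/mol reaction energy at ωB97X-D/def2-TZVP//B3LYP-D3(BJ)/def2-SVP in the gas phase, in electronic energy, between the separate, relaxed molecules of the two sides.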